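Notes to self on the ring closure of `C=N/C(O)=C(\C)CO`, labelled `C/[C:1](CO)=[C:7](/O)[N:8]=[CH2:5]`.

What sits where, read off the drawing. C1 is one end of a carbon-carbon double bond and carries a methyl group and a hydroxymethyl group. Its partner C7 carries a hydroxyl group and is singly bonded to N8. N8 is doubly bonded to C5, a terminal methylene carbon. C1 and N8 are both attached to C7, so joining them closes a ring of three atoms: C1, C7 and N8.

The product is `[H]/[O+]=[C:7]1\[N:8]([CH2-:5])[C@@:1]1(C)CO`. C1-N8 forms, and that is the only bond made as drawn. C7-C1 drops to a single bond, and C5-N8 drops to a single bond too. In the drawing the oxygen on C7 now has a formal positive charge and a double bond to C7, and C5 has a formal negative charge. C1 ends up with four carbon or nitrogen neighbours and no hydrogen.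

What one would expect from the structures alone. The forecaster reasoned that a small ring with an exocyclic double bond to oxygen should be costly. It reasoned further that the two separated charges would get no help from a surrounding medium. The forecaster concluded that the product should lie well above the reactant, so the transition state should look like the product. It expected a tall barrier for the same reasons. The forecaster thought that only one bond event takes place, so the path should be a single continuous motion with no intermediate.

Now along the path. Conventions: energies are given in electronic energy at B3LYP-D3(BJ)/def2-SVP in the gas phase, unless something else is named, and a barrier is counted from the minimum at the reactant end of the path. Also, the bond orders are of Wiberg's kind, in the IAO basis.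

The thing to watch is the gap between C1 and N8. In the middle of the stretch, at 50% of the stretch of the path in which the bonds change the electronic energy at B3LYP-D3(BJ)/def2-SVP in the gas phase is 50.1 kcal/mol above the minimum at the reactant end of the path, with C1-N8 at 2.12 Å (bond order 0.13).

Next, look at the same pair of atoms at the top of the profile. There, at 82% of that stretch the energy is 67.8 kcal/mol, with C1-N8 at 1.74 Å (bond order 0.57).

Where does the saddle point lie? The calculation says that the transition state comes at 82% of the stretch of the path in which the bonds change. On the position: the blind forecast that the transition state would be late holds: judged by how far the bond changes have come, the transition state is late.

How far along is the new bond when it is midway through its change? The calculation says that C1-N8 reaches half of its change at 76% of the stretch of the path in which the bonds change.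

On the shape of the path: the blind forecast that the path would run in one stage holds: the path has a single stage.

How high is the climb? The calculation gives a barrier of 67.8 kcal/mol in electronic energy above the minimum at the reactant end of the path at B3LYP-D3(BJ)/def2-SVP in the gas phase. A single-point check on the same geometries gives a barrier of 69.1 kcal/mol in electronic energy above the minimum at the reactant end of the path at ωB97M-V/def2-TZVP//B3LYP-D3(BJ)/def2-SVP in the gas phase.

On the height: the blind forecast of 48.0 kcal/mol for the barrier in electronic energy above the minimum at the reactant end of the path at B3LYP-D3(BJ)/def2-SVP in the gas phase lies 19.8 kcal/mol under the calculated value.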